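The opening thought on seeing the structures concerns a ring nitrogen and a methylene carbon that bears chlorine: `CCOc1cc[n:1]cc1.COC(=O)[CH2:2][Cl:7]>>CCOc1cc[n+:1]([CH2:2]C(=O)OC)cc1.[Cl-:7]`. As drawn, from left to right, this step is a Menshutkin-type alkylation of an azine at nitrogen by an alkyl halide. Partner A is `CCOc1cc[n:1]cc1`, which bears N1, and partner B is `COC(=O)[CH2:2][Cl:7]`, which bears C2 and Cl7. In partner A, N1 is a member of a six-membered ring, and an ethoxy group stands on the ring carbon opposite N1. In partner B, C2 carries two hydrogens and is bonded to Cl7 and to the carbonyl carbon of a methyl ester. As drawn, N1-C2 forms and C2-Cl7 breaks, so two neutral molecules give a cation and a chloride anion. The product keeps the ring and the ethoxy group, N1 bears a formal positive charge, and C2 stands between N1 and the ester carbonyl.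

The forecaster reasoned that N1 would attack C2 and displace chloride in a bimolecular substitution. It pictured the nitrogen entering opposite the leaving chlorine, with C2 passing through a trigonal bipyramidal arrangement. The ethoxy group was thought to feed electron density into the ring and to make N1 more nucleophilic than the nitrogen of unsubstituted pyridine. The forecaster judged that the neighbouring ester carbonyl would draw density from C2 and make that carbon more electrophilic. It expected the forming and breaking bonds to delocalize into the adjacent pi system as well. Chloride was expected to be a competent leaving group. The forecaster concluded that the barrier above the complex of the two partners should stay below that of an unactivated alkyl chloride. The forecaster reasoned that charge separation would build along the path, since neutral partners end as an ion pair. It expected the polar medium to stabilize that separation. The forecaster inferred that the transition state should be central. It expected C2-Cl7 to be clearly stretched from its normal length at that point. The forecaster thought that N1-C2 would still be long there.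

Turning to the calculation, along the path the bonds change in one stage. The optimised transition state has a single imaginary frequency of 472i cm-1. Of the stretching of the two forming and breaking bonds in the imaginary mode, N1-C2 makes up 48%.

The geometry of the two reacting bonds comes next. The bond to chlorine begins with a C2-Cl7 distance of 1.82 Å at the reactant end of the path, and the transition state has a C2-Cl7 distance of 2.24 Å at the transition state. The forecast of 2.30 Å for C2-Cl7 came out 0.06 Å too long, which counts as a hit. The bond to nitrogen appears at the other end of the path as an N1-C2 distance of 1.47 Å at the product end of the path, and the transition state has an N1-C2 distance of 2.15 Å at the transition state. The forecast of 2.10 Å for N1-C2 came out 0.05 Å too short, which counts as a hit.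

The height of the transition state is the next question. Unless something else is named, an energy here is an electronic energy at ωB97M-V/def2-TZVP on geometries from B3LYP-D3(BJ)/ma-def2-SVP (with p functions on hydrogen) in a conductor-like polarizable continuum model of acetonitrile, and a barrier is counted from the complex of the two partners; the geometries were optimised in that medium too. In the calculation the step has a 19.0 kcal/mol barrier in electronic energy above the complex of the two partners at ωB97M-V/def2-TZVP//B3LYP-D3(BJ)/ma-def2-SVP (with p functions on hydrogen) in a conductor-like polarizable continuum model of acetonitrile. The blind forecast of 21.0 kcal/mol for the barrier in electronic energy above the complex of the two partners at ωB97M-V/def2-TZVP//B3LYP-D3(BJ)/ma-def2-SVP (with p functions on hydrogen) in a conductor-like polarizable continuum model of acetonitrile came out 2.0 kcal/mol too high, which counts as a hit. The energy of the whole step comes to a -18.0 kcal/mol reaction energy in electronic energy between the minima at the two ends of the path at ωB97M-V/def2-TZVP//B3LYP-D3(BJ)/ma-def2-SVP (with p functions on hydrogen) in a conductor-like polarizable continuum model of acetonitrile.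

The frontier orbitals of the two partners give a view of the electrons involved. Partner A has the HOMO of partner A at -7.0 eV at B3LYP-D3(BJ)/ma-def2-SVP (with p functions on hydrogen), and partner B has the LUMO of partner B at -0.5 eV at B3LYP-D3(BJ)/ma-def2-SVP (with p functions on hydrogen). The opposite pairing uses the HOMO of partner B at -8.1 eV at B3LYP-D3(BJ)/ma-def2-SVP (with p functions on hydrogen) and the LUMO of partner A at -0.8 eV at B3LYP-D3(BJ)/ma-def2-SVP (with p functions on hydrogen). The gap from the HOMO of partner A to the LUMO of partner B at B3LYP-D3(BJ)/ma-def2-SVP (with p functions on hydrogen), 6.5 eV, is smaller than the gap from the HOMO of partner B to the LUMO of partner A at B3LYP-D3(BJ)/ma-def2-SVP (with p functions on hydrogen), 7.3 eV.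

Where the electrons sit along the way is the next question. Charges are IAO charges and bond orders are Wiberg bond orders in the IAO basis, at B3LYP-D3(BJ)/ma-def2-SVP (with p functions on hydrogen). The values for the nitrogen run from a charge of -0.36 e on N1 at the reactant end of the path to a charge of -0.20 e on N1 at the transition state. The central carbon goes from a charge of -0.26 e on C2 at the reactant end of the path to a charge of -0.14 e on C2 at the transition state. The chlorine goes from a charge of -0.12 e on Cl7 at the reactant end of the path to a charge of -0.54 e on Cl7 at the transition state. Counted per molecule, partner A has given up 0.30 e of charge at the transition state, and partner B has taken up 0.30 e of charge at the transition state.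

The bond orders give a further measure of the structure at the saddle point. The calculation assigns N1-C2 with a bond order of 0.31 at the transition state and C2-Cl7 with a bond order of 0.52. N1-C2 has covered 32% of the way to its product bond order, and C2-Cl7 has covered 47% of the way to its product bond order. The two forming and breaking bonds have made 40% of their change in bond order on average, and the two bonds have a synchronicity of 0.82 at the transition state. The blind forecast that the transition state would be central does not hold: this is an early transition state.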